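I start with the ring in `O=[C:4]1[CH2:2][C@:7](c2ccccc2)(C2CCC2)[O:1]1`. It has four atoms. C7 carries a phenyl group and a cyclobutyl group. C7 is also bonded to O1 and to C2. C2 is a methylene group. C4 carries the exocyclic oxygen and links C2 to O1.

I see two ways to split this ring. Each of them breaks two ring bonds, and I write them out now.

One way is `O=[C:4]1[CH2:2][C@:7](c2ccccc2)(C2CCC2)[O:1]1>>O=[C:4]=[O:1].c1ccc([C:7](C2CCC2)=[CH2:2])cc1`. Here C2-C4 breaks and C7-O1 breaks. Carbon dioxide leaves, and the alkene `[CH2:2]=[C:7](c1ccccc1)C1CCC1` remains. On this path C2-C7 and O1-C4 each rise to a double bond.

The other way is `O=[C:4]1[CH2:2][C@:7](c2ccccc2)(C2CCC2)[O:1]1>>O=[C:4]=[CH2:2].c1ccc([C:7](C2CCC2)=[O:1])cc1`. Here C2-C7 breaks and O1-C4 breaks. Ketene leaves, and the ketone `O=C(c1ccccc1)C1CCC1` remains. On this path C2-C4 and C7-O1 each rise to a double bond.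

That is the fork. Before I touch any number, I bring in the reasoning of a blind forecaster. The forecaster reasoned that C7-O1 would carry the electronic action on the carbon dioxide path. The forecaster pictured positive charge at C7 being spread into the phenyl group. It thought that the carboxylate end would hold the negative charge and collapse to a very stable fragment. On the ketene path it expected charge to sit on the methylene C2 or on the acyl carbon, with poor support from the phenyl group. It judged that ketene would be a high-energy fragment. It expected the transition state to inherit this. The forecaster expected that the loss of carbon dioxide path would have the lower barrier, and it guessed a size for the gap.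

Barriers are counted from the reactant at its lowest located minimum; unless something else is named they are given in electronic energy, in the gas phase, at ωB97M-V/def2-TZVP//B3LYP-D3(BJ)/def2-SVP. The blind forecast that the loss of carbon dioxide path would have the lower barrier holds: the barrier in electronic energy above the reactant at its lowest located minimum at ωB97M-V/def2-TZVP//B3LYP-D3(BJ)/def2-SVP in the gas phase on the loss of carbon dioxide path, 37.8 kcal/mol, is lower than that on the loss of a ketene path, 53.9 kcal/mol. On the size of the gap, the blind forecast of 15.0 kcal/mol for the gap by which the loss of carbon dioxide path would lie below the other, both barriers taken in electronic energy above the reactant at its lowest located minimum at ωB97M-V/def2-TZVP//B3LYP-D3(BJ)/def2-SVP in the gas phase, came out 1.1 kcal/mol too small, which counts as a hit.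

Now I follow each path to its transition state. I need a measure for the bonds. By bond order is meant the Wiberg bond order in the IAO basis, at B3LYP-D3(BJ)/def2-SVP.

I take the carbon dioxide path now. The structure there has lengths of 1.72 Å for C2-C4 and 2.25 Å for C7-O1 at the transition state of the loss of carbon dioxide path. C2-C4 has covered 32% of the way to its product bond order, and C7-O1 has covered 84% of the way to its product bond order. At the transition state of the loss of carbon dioxide path, C7-O1 is further along than C2-C4.

I turn to the ketene path. Its structure has lengths of 2.44 Å for C2-C7 and 1.59 Å for O1-C4 at the transition state of the loss of a ketene path. C2-C7 has covered 72% of the way to its product bond order, and O1-C4 has covered 39% of the way to its product bond order. At the transition state of the loss of a ketene path, O1-C4 is less advanced than C2-C7.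

I have both saddle points in front of me, and I place them on the reaction coordinate. The transition state is central in both paths.

Now I set the two paths side by side. The barrier in electronic energy above the reactant at its lowest located minimum at ωB97M-V/def2-TZVP//B3LYP-D3(BJ)/def2-SVP in the gas phase of the loss of a ketene path lies 16.1 kcal/mol above that of the loss of carbon dioxide path. The loss of carbon dioxide path is favoured over the loss of a ketene path, of the paths computed.

Next I look at the two product sides. The reaction energy in electronic energy between the separate, relaxed molecules of the two sides at ωB97M-V/def2-TZVP//B3LYP-D3(BJ)/def2-SVP in the gas phase on the loss of a ketene path, 28.3 kcal/mol, is higher than that on the loss of carbon dioxide path, -5.4 kcal/mol.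

One last question: how far does the gap hang on the method? The barrier in electronic energy above the reactant at its lowest located minimum at B3LYP-D3(BJ)/def2-SVP in the gas phase on the loss of a ketene path, 46.5 kcal/mol, is higher than that on the loss of carbon dioxide path, 32.0 kcal/mol.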